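`C[S:7][O:3][CH2:4][C:5]#[C:6]c1ncco1`

The ring to watch has five atoms, S7, O3, C4, C5 and C6, and all the bond changes of this reaction lie inside it: `C[S:7][O:3][CH2:4][C:5]#[C:6]c1ncco1>>C[S@@:7](=[O:3])[C:6](c1ncco1)=[C:5]=[CH2:4]`. The starting material has a methyl group on sulfur S7, and S7 is singly bonded to oxygen O3. O3 leads on to the methylene carbon C4, which bears two hydrogens and no other group. C4 is attached to C5, one end of a carbon-carbon triple bond. The other end of that triple bond, C6, carries an oxazole ring, attached through the ring carbon that stands between its nitrogen and its oxygen. In the reaction, sulfur moves across to the far end of the triple bond: C6-S7 forms and C4-O3 breaks. O3 stays on sulfur, and O3-S7 rises to a double bond. In the carbon chain, C5-C4 rises to a double bond and C6-C5 drops from a triple to a double bond. The product is an allene, with C5 as its middle carbon and C4 as its methylene end, and its sulfur, now bonded to C6, is drawn as a stereocentre.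

Of this reaction's class 35 reactions are computed by us and summarised on a card (the numbers of one class's reactions, counted together); each is, as drawn, a [2,3]-sigmatropic rearrangement of a propargylic sulfenate to an allenyl sulfoxide; without exception they start from a propargylic methanesulfenate with a group on the alkyne's end carbon or the carbon that bears oxygen, or a propargylic sulfenate with a group on the alkyne's end carbon and a CH2 group on sulfur. Measured from the minimum at the reactant end of the path, every barrier here is an electronic energy at ωB97M-V/def2-TZVP//B3LYP-D3(BJ)/def2-SVP in the gas phase. The card's barriers have a median of 22.0 kcal/mol; eight of ten lie between 15.6 kcal/mol and 23.9 kcal/mol. The card checks itself: one member is left out and estimated by the median of the rest, and so each in turn; the mean miss is 1.9 kcal/mol, and 74% of the members are met within two kcal/mol. This reaction's own estimate, made without it, is 22.1 kcal/mol. This reaction's calculated barrier is 14.7 kcal/mol. Of the card's barriers eight in ten fill a range, and this one lies under its lower end. At 7.4 kcal/mol too high, the estimate's miss is larger than the card's mean error of 1.9 kcal/mol. At the saddle point, C6-S7: between 2.08 Å and 2.57 Å in eight of ten of the card's reactions, 2.31 Å by the card's estimate, 2.03 Å in the calculation; C4-O3: between 1.77 Å and 1.97 Å in eight of ten of the card's reactions, 1.93 Å by the card's estimate, 1.76 Å in the calculation.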